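I begin with what the forecaster had. It had the two structures, the bonds that change, the level and the medium. It had no number from the calculation. I write the reaction down as it stood: `[H]/[N:9]=[C:2](\C)N.CN[CH2:5][NH2:1]>>[H]/[N:1]=[CH:5]/NC.C[CH:2](N)[NH2:9]`. Partner A is `CN[CH2:5][NH2:1]`, which bears N1, H5, C5 and H1, and partner B is `[H]/[N:9]=[C:2](\C)N`, which bears C2 and N9.

I read the drawing first. C5 carries two nitrogens, N1 and a methylamino nitrogen. H5 is bonded to C5, and H1 is bonded to N1. C2 carries a methyl group and an amino group, and it is double-bonded to N9. Two bonds must break: H5-C5 and H1-N1. Two bonds must form: C2-H5 and N9-H1. C5-N1 rises to a double bond. C2-N9 drops to a single bond. The reacting atoms close a ring of six: C5, H5, C2, N9, H1 and N1. That much is fixed by the drawing.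

Now the forecaster's reasoning. The forecaster pictured one cyclic transfer of both hydrogens. It reasoned that H5 would move as a hydride-like hydrogen and H1 as a proton. The forecaster reasoned that the amidine unit lost on one side would be regained on the other, so the step should be close to neutral. The forecaster concluded that the transition state should then be central. The forecaster reasoned that a transfer between two carbons would involve longer partial bonds than a transfer between two nitrogens. It expected H5-C5 to be stretched more than H1-N1. The forecaster argued that the amino groups on C5 should ease the departure of H5. It reasoned that N9 should be a good proton acceptor. It assumed that a transfer of this kind between neutral molecules would still demand distortion. The forecaster judged that these effects would fix the barrier above the complex of the partners.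

I turn to the computed path. The path has a single stage, and the saddle point has a single imaginary frequency of 1628i cm-1.

I take the breaking carbon bond next. My starting value is an H5-C5 distance of 1.11 Å at the reactant end of the path. Then I read an H5-C5 distance of 1.35 Å at the transition state. The forecast of 1.35 Å for H5-C5 is exactly the calculated value and counts as a hit.

Then the nitrogen side. I open with an H1-N1 distance of 1.03 Å at the reactant end of the path. Then I reach an H1-N1 distance of 1.34 Å at the transition state. The forecast of 1.20 Å for H1-N1 is 0.14 Å shorter than the calculated value. The guess that H5-C5 would be stretched more than H1-N1 does not hold: H1-N1 has lengthened more at the transition state.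

The new bonds come next. The structure has a C2-H5 distance of 1.44 Å and an N9-H1 distance of 1.24 Å. The path closes on a C2-H5 distance of 1.11 Å at the product end of the path and an N9-H1 distance of 1.02 Å.

By bond order is meant the Wiberg bond order in the IAO basis, by charge the IAO charge, at B3LYP-D3(BJ)/def2-SVP. How far has each bond come? I begin with the carbon pair: H5-C5 has made 46% of its change in bond order at the transition state, and C2-H5 has made 44% of its change in bond order. The nitrogen pair comes next: H1-N1 has made 54% of its change in bond order, and N9-H1 has made 54% of its change in bond order. At the transition state, N9-H1 and H1-N1 are about equally far along. The ring's two carbon-nitrogen bonds carry a C5-N1 bond order of 1.31 at the transition state and a C2-N9 bond order of 1.30. The four forming and breaking bonds have made 49% of their change in bond order on average. The blind forecast that the transition state would be central holds: the saddle point is central.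

That leaves the energy. What follows is electronic energy at ωB97M-V/def2-TZVP on geometries from B3LYP-D3(BJ)/def2-SVP in the gas phase wherever nothing else is named, with each barrier counted from the complex of the two partners. I split the climb by partner. The electronic distortion energy of partner A at B3LYP-D3(BJ)/def2-SVP in the gas phase, 55.7 kcal/mol, is larger than that of partner B, 14.6 kcal/mol. The 55.7 kcal/mol of electronic energy to distort partner A, the 14.6 kcal/mol of electronic energy to distort partner B and the electronic interaction energy of -36.0 kcal/mol between them add up to the barrier of 34.3 kcal/mol in electronic energy above the separated molecules at B3LYP-D3(BJ)/def2-SVP in the gas phase. Then I note a reaction energy in electronic energy between the minima at the two ends of the path at ωB97M-V/def2-TZVP//B3LYP-D3(BJ)/def2-SVP in the gas phase that comes to 4.0 kcal/mol. One height is left. The calculation gives a barrier of 54.7 kcal/mol in electronic energy above the complex of the two partners at ωB97M-V/def2-TZVP//B3LYP-D3(BJ)/def2-SVP in the gas phase. The blind forecast of 28.0 kcal/mol for the barrier in electronic energy above the complex of the two partners at ωB97M-V/def2-TZVP//B3LYP-D3(BJ)/def2-SVP in the gas phase lies 26.7 kcal/mol under the calculated value.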